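This case concerns a single step, and the discussion stays with that step and with what its path shows. At the reactant end of the path stand two intact molecules, `[BH3-:3][NH3+:6]` and `Fc1ccc(C[CH:9]=[O:4])cc1`. In the boron-containing partner, B3 and N6 are joined by a single bond; B3 carries three hydrogens, H3 among them, and N6 carries three, H6 among them. As drawn, B3 bears a formal negative charge and N6 a formal positive one. In the other partner, C9 bears one hydrogen and a double bond to O4, and a methylene group links C9 to a benzene ring with a fluorine atom at the opposite ring position. The reaction as drawn is `[BH3-:3][NH3+:6].Fc1ccc(C[CH:9]=[O:4])cc1>>[BH2:3][NH2:6].Fc1ccc(C[CH2:9][OH:4])cc1`.

As drawn, from left to right, this step is a transfer of two hydrogens from an amine borane to a carbonyl group.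

Reading the two sides against each other, two bonds form, H6-O4 and H3-C9, and two break, H6-N6 and B3-H3. C9-O4 drops to a single bond. O4 ends up as the oxygen of a hydroxyl group and C9 carries two hydrogens, while the boron-nitrogen product has one hydrogen fewer on each of its two heavy atoms. Both formal charges are gone on the product side. The fluorinated ring and its methylene link are drawn alike on both sides of the arrow. Each of the four bonds that form or break runs through H3 or H6, so these two hydrogens are the atoms to follow.

Three things stay open. How high is the barrier? Where along the path does the transition state lie? And do H6-O4 and H6-N6, the two bonds at H6, change together or one after the other?

Answering these calls for two conventions. The level is B3LYP-D3(BJ)/def2-SVP in the gas phase and the energies are given in electronic energy, unless something else is named; a barrier is counted from the complex of the two partners. Further, bond orders are Wiberg bond orders in the IAO basis.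

As to the overall course, the path runs in one stage. The next thing to locate is the saddle point. The transition state lies at 45% of the stretch of the path in which the bonds change, and judged by how far the bond changes have come, the transition state is early.

What is there to look at in the molecule at that place? The four bonds at H3 and H6, each read by its length and its bond order, with the energy beside them. At 45% of the stretch of the path in which the bonds change the electronic energy at B3LYP-D3(BJ)/def2-SVP in the gas phase is 9.2 kcal/mol above the complex of the two partners, with H6-O4 at 1.37 Å (bond order 0.29), H3-C9 at 1.37 Å (0.44), H6-N6 at 1.15 Å (0.60), B3-H3 at 1.38 Å (0.50).

How do the bonds at H3 stand against those at H6 in that structure? At the transition state, H3-C9 is further along than H6-O4, and B3-H3 is further along than H6-N6 at the transition state.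

Now the height. The step comes out with a barrier of 9.2 kcal/mol in electronic energy above the complex of the two partners at B3LYP-D3(BJ)/def2-SVP in the gas phase, and beside it stands a barrier of 13.4 kcal/mol in electronic energy above the complex of the two partners at ωB97M-V/def2-TZVP//B3LYP-D3(BJ)/def2-SVP in the gas phase.

That leaves the pair at H6, the bonds that pass this hydrogen from N6 to O4. Along the path H6-O4 and H6-N6 change together. In figures, H6-O4 reaches half of its change at 51% of the stretch of the path in which the bonds change, and H6-N6 reaches half of its change at 51% of that stretch.

On the far side of the saddle point, the same four bonds are worth reading once more.

At 75% of the stretch of the path in which the bonds change the electronic energy at B3LYP-D3(BJ)/def2-SVP in the gas phase is 6.7 kcal/mol below the complex of the two partners, with H6-O4 at 0.99 Å (bond order 0.74), H3-C9 at 1.12 Å (0.82), H6-N6 at 1.66 Å (0.14), B3-H3 at 1.71 Å (0.12). The point at 75% of that stretch is not the path's end: its energy stands 11.5 kcal/mol above the minimum at the product end of the path. The calculation gives a reaction energy in electronic energy between the minima at the two ends of the path at B3LYP-D3(BJ)/def2-SVP in the gas phase that comes to -18.2 kcal/mol.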